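Notes on this step, for later. Seeing `CCOC(=O)[C:9]#[N+:6][O-:8].COC[C:4]#[CH:2]>>CCOC(=O)[c:9]1[n:6][o:8][cH:2][c:4]1COC`, the forecaster thought straight away about which alkyne carbon would meet C9. As drawn, from left to right, this step is a 1,3-dipolar cycloaddition of a nitrile oxide to an alkyne. Partner A is `CCOC(=O)[C:9]#[N+:6][O-:8]`, which bears N6, O8 and C9, and partner B is `[CH:2]#[C:4]COC`, which bears C2 and C4.

Reading the drawing: C9 carries the ester group and is triple-bonded to N6, and N6 carries O8. In the alkyne, C2 is the terminal carbon with its hydrogen, and C4 is the internal carbon with the methoxymethyl group. Two bonds form, C9-C4 and O8-C2, and the product has a five-membered ring made of C9, N6, O8, C2 and C4.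

The forecaster reasoned that the ester group would make C9 electrophilic. The alkyne terminus was expected to be the more nucleophilic end, so the carbon-carbon bond would rather reach C2. With C9 going to C4, the forecaster expected a cost in electronic matching. The forecaster expected this orientation to have a higher barrier than the alternative. It thought that a reactive dipole and an accessible terminal alkyne should offset part of that cost.

On the lengths, the forecaster reasoned that orbital overlap would drive C9-C4. It expected C9-C4 to be the shorter of the two contacts at the saddle point. The forecaster argued that the oxygen would be the poorer bonding partner at this stage, so O8-C2 should stay longer. Both contacts were expected to stay some way from their final lengths. The forecaster reasoned that a strongly exothermic step should have an early transition state.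

Now the calculation, starting from the geometry. The path runs in one stage, and the saddle point has a single imaginary frequency of 372i cm-1. At that point the reacting atoms form a ring of five atoms. C9-C4 makes up 65% of the stretching of the two forming bonds in the imaginary mode, and O8-C2 makes up 35% of the stretching of the two forming bonds in the imaginary mode.

How close are the two new contacts? Start with the carbon-carbon one. The optimised structure has C9-C4 at 2.27 Å at the transition state, against C9-C4 at 1.43 Å at the product end of the path. The blind forecast of 2.20 Å for C9-C4 at the transition state came out 0.07 Å too short, which counts as a hit. And the oxygen end? Here the geometry shows O8-C2 at 2.37 Å, against O8-C2 at 1.35 Å at the product end of the path. The blind forecast of 2.32 Å for O8-C2 at the transition state came out 0.05 Å too short, which counts as a hit.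

How much bonding is there at those distances? The charges are IAO charges and the bond orders are of Wiberg's kind, in the IAO basis, at B3LYP-D3(BJ)/def2-SVP. The new contacts carry a bond order of 0.25 for C9-C4 at the transition state and a bond order of 0.19 for O8-C2. The bonds of the old skeleton stand at a bond order of 1.49 for N6-O8, a bond order of 2.07 for C9-N6 and a bond order of 2.61 for C4-C2. How far have the new bonds come? C9-C4 has covered 21% of the way to its product bond order, and O8-C2 has covered 16% of the way to its product bond order. Averaged over the pair, the two forming bonds have made 18% of their change in bond order on average. The blind forecast that the transition state would be early holds: the saddle point is early.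

How much charge has moved between the molecules? Partner A has taken up 0.04 e of charge at the transition state, and partner B has given up 0.04 e of charge at the transition state.

Next, the energies. Unless something else is named, an energy here is an electronic energy at ωB97M-V/def2-TZVP on geometries from B3LYP-D3(BJ)/def2-SVP in the gas phase and a barrier is counted from the separated molecules. Frontier orbitals come in here: partner A has the HOMO of partner A at -7.6 eV at B3LYP-D3(BJ)/def2-SVP and the LUMO of partner A at -1.8 eV at B3LYP-D3(BJ)/def2-SVP. Partner B has the HOMO of partner B at -7.4 eV at B3LYP-D3(BJ)/def2-SVP and the LUMO of partner B at 0.6 eV at B3LYP-D3(BJ)/def2-SVP. Pairing them across the two molecules, the gap from the HOMO of partner B to the LUMO of partner A at B3LYP-D3(BJ)/def2-SVP, 5.5 eV, is smaller than the gap from the HOMO of partner A to the LUMO of partner B at B3LYP-D3(BJ)/def2-SVP, 8.2 eV.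

What does it cost to bend the two molecules into their saddle-point shapes, and what comes back? The 17.2 kcal/mol of electronic energy to distort partner A, the 5.8 kcal/mol of electronic energy to distort partner B and the electronic interaction energy of -14.6 kcal/mol between them add up to the barrier of 8.4 kcal/mol in electronic energy above the separated molecules at B3LYP-D3(BJ)/def2-SVP in the gas phase.

Where does the whole step end up? The ring closure comes with a reaction energy of -88.0 kcal/mol at ωB97M-V/def2-TZVP//B3LYP-D3(BJ)/def2-SVP in the gas phase, in electronic energy, between the separate, relaxed molecules of the two sides.

And how high is the climb? The barrier in electronic energy above the separated molecules in the gas phase, always with the saddle point and the minima on both sides as optimised at B3LYP-D3(BJ)/def2-SVP, comes to 8.4 kcal/mol at B3LYP-D3(BJ)/def2-SVP, 12.2 kcal/mol at B3LYP/6-31G(d), 15.7 kcal/mol at M06-2X/def2-TZVP, 8.9 kcal/mol at PBE0-D3(BJ)/def2-SVP and 13.0 kcal/mol at ωB97M-V/def2-TZVP. The blind forecast of 15.5 kcal/mol for the barrier in electronic energy above the separated molecules at ωB97M-V/def2-TZVP//B3LYP-D3(BJ)/def2-SVP in the gas phase came out 2.5 kcal/mol too high.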